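`CC[C:9]1=[CH:5][C@H:2]2O[C@@H:7]1[CH:3]=[CH:8]2`

Bonds to sort out: C2-C8 and C7-C3 have to break, and no atoms that are apart have to join, in `CC[C:9]1=[CH:5][C@H:2]2O[C@@H:7]1[CH:3]=[CH:8]2>>CC[c:9]1[cH:5][cH:2]o[cH:7]1.[CH:8]#[CH:3]`. As drawn, from left to right, this step is a retro-Diels-Alder loss of an alkyne from a 7-oxanorbornadiene to a furan. The left side is one bicyclic molecule. Its bridgeheads are C2 and C7, each with one hydrogen, linked by the ring oxygen and by two carbon bridges, C3-C8 and C5-C9, both drawn double. C9 carries the ethyl group; C3, C5 and C8 have one hydrogen each. Of the two bridgeheads, C7 has the ethyl-bearing C9 as its neighbour, while C2 has C5. The right side has two molecules. One is the furan, a five-membered ring of the oxygen, C2, C5, C9 and C7, with the ethyl group on C9. In it, C2-C5 and C9-C7 each rise to a double bond, and C5-C9 drops to a single bond. The other is ethyne, with C3-C8 drawn triple. One set of geometries, optimised at B3LYP-D3(BJ)/def2-SVP, serves both levels; all energies are electronic energies in the gas phase; each reaction energy is taken between the separate, relaxed molecules of the two sides. The reaction energy of this step is 14.8 kcal/mol at B3LYP-D3(BJ)/def2-SVP, 10.3 kcal/mol at B3LYP-D3(BJ)/def2-TZVP: a shift of -4.5 kcal/mol. In this class, with 242 steps counted, the shift has a median of -4.5 kcal/mol, eight of ten from -6.1 kcal/mol to -3.8 kcal/mol; among those counted, this step lies inside that span. With a further step of this class in hand, the class's rule gives that step's reaction energy at B3LYP-D3(BJ)/def2-TZVP as the one at B3LYP-D3(BJ)/def2-SVP less 4.5 kcal/mol, allowing 1.6 kcal/mol, as far as that span reaches from the median; such a margin covers the move from one level to the other and says nothing of the error left at the second. On this step 14.8 kcal/mol less 4.5 kcal/mol gives 10.3 kcal/mol, which is the value computed at B3LYP-D3(BJ)/def2-TZVP to the tenth.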